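In `C/[N+:4]([O-:1])=[N:3]/c1ccccc1`, the positively charged N4 carries a methyl group and the negatively charged O1, and a double bond joins it to N3, which carries a phenyl group. In `[CH:6]#[CH:7]`, C6 and C7 each carry one hydrogen and no other group. N3-C6 and O1-C7 form in this step, so a five-membered ring closes in `C[N:4]1[O:1][CH:7]=[CH:6][N:3]1c1ccccc1`; N3-N4 drops to a single bond and C6-C7 drops to a double bond.

The forecaster reasoned that the three-atom unit O1, N4, N3 would be a poor dipole, with the charge on O1 spread back over the nitrogen atoms. It expected the bending of this unit to cost appreciable energy. The forecaster judged acetylene a mediocre partner with no polarizing substituent. It reasoned that the methyl group on N4 would push density toward O1 and slightly help the O1-C7 bond form. The forecaster expected the phenyl group on N3 to twist out of conjugation during pyramidalization at N3 and to raise the barrier. For the reaction energy, the forecaster reasoned that two new sigma bonds should more than repay two weak pi bonds. It expected the weak nitrogen-oxygen and nitrogen-nitrogen single bonds of the ring to eat into that gain, along with the lost conjugation with the phenyl ring. It concluded that these penalties would leave a smaller release of energy than strong dipoles would give.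

How high is the saddle point? Throughout, barriers are counted from the separated molecules; unless something else is named they are given in electronic energy, in the gas phase, at ωB97M-V/def2-TZVP//B3LYP-D3(BJ)/def2-SVP. The calculation gives a barrier in electronic energy above the separated molecules at ωB97M-V/def2-TZVP//B3LYP-D3(BJ)/def2-SVP in the gas phase that comes to 25.4 kcal/mol. The blind forecast of 30.0 kcal/mol for the barrier in electronic energy above the separated molecules at ωB97M-V/def2-TZVP//B3LYP-D3(BJ)/def2-SVP in the gas phase was 4.6 kcal/mol too high. The step as a whole comes with a reaction energy in electronic energy between the separate, relaxed molecules of the two sides at ωB97M-V/def2-TZVP//B3LYP-D3(BJ)/def2-SVP in the gas phase that comes to -35.1 kcal/mol. The blind forecast of -28.0 kcal/mol for the reaction energy in electronic energy between the separate, relaxed molecules of the two sides at ωB97M-V/def2-TZVP//B3LYP-D3(BJ)/def2-SVP in the gas phase was 7.1 kcal/mol too high.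

The same saddle point can be quoted in other kinds of energy. Zero-point energy brings a barrier in electronic energy with zero-point energy above the separated molecules at ωB97M-V/def2-TZVP//B3LYP-D3(BJ)/def2-SVP in the gas phase that comes to 26.3 kcal/mol. The enthalpy of activation is the heat content of the transition state minus that of the separated molecules, which includes zero-point and thermal energy and the pressure-volume term. For this quantity the calculation has a barrier in enthalpy above the separated molecules at ωB97M-V/def2-TZVP//B3LYP-D3(BJ)/def2-SVP in the gas phase that comes to 25.3 kcal/mol. The next kind of energy brings a barrier in free energy (harmonic, 1 atm) above the separated molecules at ωB97M-V/def2-TZVP//B3LYP-D3(BJ)/def2-SVP in the gas phase that comes to 37.0 kcal/mol. Going from electronic energy to free energy (harmonic, 1 atm) at B3LYP-D3(BJ)/def2-SVP in the gas phase raises the barrier, counted from the separated molecules, by 11.6 kcal/mol. The treatment of the low modes comes next, with a barrier in free energy (low modes after Grimme, 1 atm) above the separated molecules at ωB97M-V/def2-TZVP//B3LYP-D3(BJ)/def2-SVP in the gas phase that comes to 37.0 kcal/mol. The standard state remains, and it yields a barrier in free energy (harmonic, 1 M) above the separated molecules at ωB97M-V/def2-TZVP//B3LYP-D3(BJ)/def2-SVP in the gas phase that comes to 35.1 kcal/mol. Its counterpart is a barrier in free energy (low modes after Grimme, 1 M) above the separated molecules at ωB97M-V/def2-TZVP//B3LYP-D3(BJ)/def2-SVP in the gas phase that comes to 35.1 kcal/mol. Going from electronic energy to free energy (harmonic, 1 M) at B3LYP-D3(BJ)/def2-SVP in the gas phase raises the barrier, counted from the separated molecules, by 9.7 kcal/mol.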